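How do this azide and this alkyne join up into one ring, and how high is the climb?

In `N#Cc1ccc([N:1]=[N+:2]=[N-:4])cc1.CCO[C:8]#[CH:7]>>CCO[c:8]1[n:4][n:2][n:1](-c2ccc(C#N)cc2)[cH:7]1`, two bonds have to be made, N1-C7 and N4-C8, and none has to be broken. Let us go slowly and see which atom carries what. In the azide, N1 bears the benzene ring, and that ring has a cyano group at the para position. N2 stands in the middle of the azide chain with a positive formal charge, and N4 stands at the open end of the chain with a negative one. In the alkyne, C8 bears the oxygen of the ethoxy group and C7 bears a hydrogen, with a triple bond between them. So N1 is to meet the hydrogen-bearing carbon C7, and N4 is to meet the oxygen-bearing carbon C8. The new ring of the product as drawn has five atoms, three of them nitrogen and two of them carbon. Keep these labels in view, as we will use them all the way.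

The step drawn here, read from left to right, is a 1,3-dipolar cycloaddition of an azide to an alkyne.

The drawing tells us which atoms meet. It gives no distances and no energies, and for those we turn to the calculation, so a word on terms comes next. Here, unless something else is named, an energy here is an electronic energy at B3LYP-D3(BJ)/def2-SVP in the gas phase and a barrier is counted from the complex of the two partners. Likewise, the bond orders are of Wiberg's kind, in the IAO basis.

Now we can follow the step from the reactant end. The path has a single stage.

Take the two pairs of atoms that have to bond: where do N1 and C7 stand, and N4 and C8, near the start of the stretch in which the bonds change? In the calculation, at 4% of the stretch of the path in which the bonds change, the electronic energy at B3LYP-D3(BJ)/def2-SVP in the gas phase is 15.5 kcal/mol above the complex of the two partners, with N1-C7 at 2.45 Å (bond order 0.08), N4-C8 at 2.57 Å (0.07).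

Where does the transition state lie on the path? On the computed path, the transition state comes at 28% of the stretch of the path in which the bonds change.

How high is the barrier at that transition state? The calculation gives a barrier of 20.7 kcal/mol at B3LYP-D3(BJ)/def2-SVP in the gas phase, in electronic energy, above the complex of the two partners. Beside it stands a barrier of 26.3 kcal/mol at ωB97M-V/def2-TZVP//B3LYP-D3(BJ)/def2-SVP in the gas phase, in electronic energy, above the complex of the two partners.

And how far have the bond changes come at that transition state? For this calculation, judged by how far the bond changes have come at the transition state, 21% on average (under 40% early, over 60% late), the transition state is early; the per cent of the stretch says where it lies on the way, which is another measure.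

Look again at N1-C7 and N4-C8 on the computed path: at 52% of the stretch of the path in which the bonds change, the electronic energy at B3LYP-D3(BJ)/def2-SVP in the gas phase is 11.3 kcal/mol above the complex of the two partners, with N1-C7 at 2.01 Å (bond order 0.57), N4-C8 at 1.92 Å (0.61). At 52% of that stretch the path is not yet at its end: the energy there lies 83.9 kcal/mol above the minimum at the product end of the path. For the step as drawn, the calculation arrives at a reaction energy of -72.6 kcal/mol at B3LYP-D3(BJ)/def2-SVP in the gas phase, in electronic energy, between the minima at the two ends of the path.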